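Which bonds have to be made and broken in `Cl[C:10]([CH:2]=[C:9]=[O:7])=[O:6].C[C:4](c1ccc([N+](=O)[O-])cc1)=[O:8]>>C[C@:4]1(c2ccc([N+](=O)[O-])cc2)[O:6][C:10](Cl)=[CH:2][C:9](=[O:7])[O:8]1`, and what barrier does the calculation find for that change?

Two bonds have to be made, O6-C4 and C9-O8, and none of the bonds in the drawing is broken outright. The step drawn here, read from left to right, is a [4+2] cycloaddition of an alpha-oxoketene with a carbonyl compound to a 1,3-dioxin-4-one.

Let us take the two molecules in turn. The one on the left is the alpha-oxoketene, and it is also an acid chloride. C10 bears the chlorine and a double bond to O6, and it is joined by a single bond to C2. C2 carries one hydrogen and a double bond to C9. C9 is the ketene carbon, with double bonds on both sides, to C2 and to O7. The other molecule is para-nitroacetophenone. Its carbonyl carbon, C4, has a double bond to O8 and bears a methyl group and a benzene ring, and the nitro group stands para to C4 on that ring.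

Now follow the electrons' bookkeeping as drawn. O6 of the acid chloride links to C4 through the new bond O6-C4, and O8 links to C9 through the new bond C9-O8. O6-C10 drops to a single bond, and so do C4-O8 and C2-C9. C10-C2 rises to a double bond. O7 stands on C9 by a double bond on both sides of the arrow.

What is new in the product is a six-membered ring holding both oxygens O6 and O8. C4 is now a stereocentre bearing those two ring oxygens with its methyl group and benzene ring, C10 holds its chlorine on the new ring double bond, and C9 has become an ester carbonyl carbon.

Geometries from B3LYP-D3(BJ)/def2-SVP; on them electronic energies in the gas phase, barriers from the complex of the two partners. The two molecules first bind to a complex that lies 8.7 kcal/mol below them at B3LYP-D3(BJ)/def2-SVP; from the separated molecules the saddle point stands at 0.4 kcal/mol: the barriers here count from the complex, where the climb starts. The depth of the complex is no sharp number here: in a double-zeta basis close partners borrow each other's basis functions, and that lowers both the complex and the transition state by a few kcal/mol against the separated molecules. This step's barrier reads 9.1 kcal/mol at B3LYP-D3(BJ)/def2-SVP and 10.8 kcal/mol at B3LYP-D3(BJ)/def2-TZVP, a move by +1.7 kcal/mol. The 248 steps of its class computed alike show +1.7 kcal/mol in the median for that change, eight of ten between +0.8 kcal/mol and +2.4 kcal/mol: this step lies inside that span. The barrier at B3LYP-D3(BJ)/def2-SVP with the class's median added came within 0.9 kcal/mol of the barrier at B3LYP-D3(BJ)/def2-TZVP in eight of ten or more of these steps: allow for as much on a next step of the class. On this step itself 9.1 kcal/mol with the median added gives 10.8 kcal/mol, 0.0 kcal/mol from the 10.8 kcal/mol at B3LYP-D3(BJ)/def2-TZVP: within that allowance; with nothing added the two barriers lie 1.7 kcal/mol apart; this step is one of the 248 steps counted.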